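The 2-methoxyphenyl member: `COc1ccccc1[C:6]1=[CH:3][CH:5]=[CH:9][C@:1]1(C)[CH:4]=O>>COc1ccccc1[C:6]1=[C:1](C)[C@@H:9]([CH:4]=O)[CH:5]=[CH:3]1`. The 4-chlorophenyl member: `C[C@:1]1([CH:4]=O)[CH:9]=[CH:5][CH:3]=[C:6]1c1ccc(Cl)cc1>>C[C:1]1=[C:6](c2ccc(Cl)cc2)[CH:3]=[CH:5][C@@H:9]1[CH:4]=O`. The pair shown is made of two reactions of a single class: from left to right as drawn, a [1,5]-sigmatropic shift of an acyl group around a cyclopentadiene ring each time.

The two reactions share one frame: in the 2-methoxyphenyl member and the 4-chlorophenyl member alike, a five-membered carbon ring stands on both sides of the arrow. On each left-hand side, C1 is a ring carbon that carries a methyl group and a formyl group, whose carbon is C4; the ring double bonds are C3=C6 and C5=C9. On each right-hand side, the formyl group stands on C9, and the ring double bonds are C1=C6 and C3=C5. The bond changes are the same for both members. C4-C9 is a new bond on the right-hand side, and C4-C1 is lost. C1-C6 rises to a double bond, C5-C3 rises to a double bond, C9-C5 drops to a single bond and C3-C6 drops to a single bond. The stereocentre of the left-hand side is C1, that of the right-hand side C9.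

The one group changed from member to member is the aryl group: 2-methoxyphenyl in one, 4-chlorophenyl in the other. On both sides it stands on C6, itself an atom whose bonds change. C6 is next to C1, the atom that carries C4 on the left-hand side, and C1 is next to C9, the atom that carries C4 on the right-hand side. The atoms that tell the two groups apart are further off: the methoxy group stands on the aryl carbon next to the one attached to C6, the chlorine on the aryl carbon opposite it.

The four numbers rest on the structures optimised in the gas phase; two reaction energies within 1.0 kcal/mol of each other are too close to call; otherwise the more negative one is named as the lower; neither the kind of energy nor the level changes: each number is an electronic reaction energy at B3LYP-D3(BJ)/def2-SVP; right-hand side less left-hand side, taken between the reactant and the product, each at its lowest located minimum: that is either member's reaction energy. The 2-methoxyphenyl member's reaction energy in the gas phase amounts to 2.7 kcal/mol, the 4-chlorophenyl member's to 1.2 kcal/mol: a difference of 1.5 kcal/mol, and the 4-chlorophenyl member lies lower. The reaction energies in a conductor-like polarizable continuum model of acetonitrile are 1.9 kcal/mol (the 2-methoxyphenyl member) and 0.8 kcal/mol (the 4-chlorophenyl member); the 4-chlorophenyl member's reaction energy is the lower of the two, by 1.1 kcal/mol. The 4-chlorophenyl member's reaction energy less the 2-methoxyphenyl member's equals the energy of an exchange on paper, in which the 4-chlorophenyl member's reaction runs forwards and the 2-methoxyphenyl member's backwards. The step from the gas phase to the conductor-like model of acetonitrile changes the reaction energy of the 2-methoxyphenyl member by -0.8 kcal/mol and that of the 4-chlorophenyl member by -0.4 kcal/mol: the difference goes from -1.5 kcal/mol to -1.1 kcal/mol, a change of 0.4 kcal/mol. From 121 reactions of this class 126 pairs were formed and counted: the median shift of a reaction energy is 0.3 kcal/mol in size, the median change of a difference 0.2 kcal/mol; eight in ten differences change by 0.6 kcal/mol or less; a lower member can be named in the gas phase in 60 pairs: in the conductor-like model of acetonitrile the same member is lower in 53, the other in none, and the call is too close in 7; this pair was itself counted. On a further pair from this class, take the difference as it stands in the gas phase and use that value in the conductor-like model of acetonitrile: eight pairs out of ten stay within 0.6 kcal/mol; of the 60 ranked pairs the ranking survives in 53; for a single reaction energy the median shift is 0.3 kcal/mol, above the difference's 0.2 kcal/mol yet under two times that; the accuracy of the continuum model is not what these counts test. This pair: a change of 0.4 kcal/mol in the difference, within the 0.6 kcal/mol that covers eight pairs in ten; in the gas phase as in the conductor-like model of acetonitrile, the lower reaction energy belongs to the 4-chlorophenyl member.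

How often such an estimate holds was counted on some computed cases of the class; for further cases it may hold less often.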